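Exam question: follow the reaction `CCO[c:6]1nc[cH:5][n:2][n:1]1.c1coc([C:3]#[CH:7])c1>>CCO[c:6]1nc[cH:5][c:3](-c2ccco2)[cH:7]1.[N:2]#[N:1]` along its path, and say where the transition state lies and how the bonds that change relate to one another.

The ethoxy group sits on C6 of `CCO[c:6]1nc[cH:5][n:2][n:1]1`. C6 is bonded to N1 and to an unlabelled ring nitrogen, and the ring holds three nitrogens in all. C5 carries a hydrogen and is bonded to N2 and to an unlabelled ring carbon that carries a hydrogen of its own. N1 and N2 are bonded to each other, so C6 and C5 stand on either side of that nitrogen pair. In `[CH:7]#[C:3]c1ccco1` the furan ring sits on C3, and C7, the other end of the triple bond, carries a hydrogen. The drawing pairs C6 with C7 and C5 with C3, so two bonds form, C6-C7 and C5-C3. Two bonds break, C6-N1 and N2-C5, and N1 and N2 leave as `N#N`. What remains is `CCO[c:6]1[cH:7][c:3](-c2ccco2)[cH:5]cn1`, with the ethoxy group on C6, the furan ring on C3, and C7 between C6 and C3.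

The step drawn here, read from left to right, is a Diels-Alder reaction of a triazine or pyridazine with an alkyne in which dinitrogen leaves in the same kinetic step. From the saddle point the path followed at this level leads down to the aromatic ring and dinitrogen and passes the bicyclic adduct's geometry without stopping at a minimum.

By bond order is meant the Wiberg bond order in the IAO basis, by charge the IAO charge. Unless something else is named, barriers are counted from the complex of the two partners and given in electronic energy, in the gas phase, at B3LYP-D3(BJ)/def2-SVP.

The atoms to watch along the path are C6, C7, C5 and C3, the four carbons that take up the new bonds. The point at 2% of the stretch of the path in which the bonds change has an electronic energy at B3LYP-D3(BJ)/def2-SVP in the gas phase of 20.8 kcal/mol above the complex of the two partners, with 2.43 Å for C6-C7 (bond order 0.09), 2.45 Å for C5-C3 (0.09), 1.35 Å for C6-N1 (1.31), 1.34 Å for N2-C5 (1.44).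

Where does the transition state lie? The transition state is reached at 17% of the stretch of the path in which the bonds change. How high is the climb to it? For that climb, the calculation finds a barrier of 29.6 kcal/mol above the complex of the two partners, in electronic energy at B3LYP-D3(BJ)/def2-SVP in the gas phase. Beside it stands a barrier of 31.4 kcal/mol above the complex of the two partners, in electronic energy at ωB97M-V/def2-TZVP//B3LYP-D3(BJ)/def2-SVP in the gas phase.

How far have the bonds come at that point? Judged by how far the bond changes have come at the transition state, 22% on average (under 40% early, over 60% late), the transition state is early; the per cent of the stretch says where it lies on the way, which is another measure. Which of the two new bonds has come further there? At the transition state, C5-C3 and C6-C7 are about equally far along. And which of the two breaking bonds? At the transition state, N2-C5 and C6-N1 are about equally far along.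

Do the two new bonds change together along the path? Along the path C5-C3 and C6-C7 change together. And the two breaking bonds, C6-N1 and N2-C5? Along the path C6-N1 and N2-C5 change together. Do the new bonds and the breaking bonds change at one time, or one after the other? Along the path C5-C3 changes before N2-C5, and along the path C6-N1 lags behind C6-C7. By what share of the stretch has each bond reached the midpoint of its change? C6-C7 has made half of its change by 28% of the stretch of the path in which the bonds change, and C5-C3 has made half of its change by 26% of that stretch. C6-N1 has made half of its change by 69% of that stretch, and N2-C5 has made half of its change by 70% of that stretch. The path runs in two stages through a single transition state, with no minimum between them.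

At the other side of the saddle point the atoms to watch are N1, N2, C6 and C5. The point at 99% of the stretch of the path in which the bonds change has an electronic energy at B3LYP-D3(BJ)/def2-SVP in the gas phase of 50.7 kcal/mol below the complex of the two partners, with 1.43 Å for C6-C7 (bond order 1.26), 1.42 Å for C5-C3 (1.28), 2.25 Å for C6-N1 (0.10), 2.23 Å for N2-C5 (0.12).

From the point at 99% of that stretch the energy has 45.0 kcal/mol yet to fall to the minimum at the product end of the path. The step has a -95.7 kcal/mol reaction energy between the minima at the two ends of the path, in electronic energy at B3LYP-D3(BJ)/def2-SVP in the gas phase.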